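A first look at the structures comes before anything else: `N#CC[C:9]([O:6][CH2:5][C:3]#[CH:8])=[CH2:1]>>N#CC[C:9](=[O:6])[CH2:1][CH:8]=[C:3]=[CH2:5]`. The forecaster thought at once of one concerted cyclic rearrangement with no intermediate.

What do the drawn structures themselves say? On the left, C9 carries a double bond to the methylene end C1, and it also bears a cyanomethyl group and O6. From O6 the chain runs through the methylene carbon C5 to C3, and C3 is triple-bonded to the terminal carbon C8. On the right, C9 is a ketone carbon with a double bond to O6, C1 is a methylene carbon between C9 and C8, and C8, C3 and C5 make up the allene.

As drawn, from left to right, this step is a propargyl Claisen-type [3,3]-sigmatropic rearrangement to an allene.

Read off the drawing, C1-C8 forms and O6-C5 breaks. C9-O6 rises to a double bond and C1-C9 drops to a single bond. C5-C3 rises to a double bond, and C3-C8 goes from triple to double. At the transition state the reacting atoms C1, C9, O6, C5, C3 and C8 form a ring of six atoms.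

How high should the step be? The forecaster judged the cyano group to be out of conjugation with the reacting pi system. Its effect on the barrier should be small. An alkyne terminus should be a less nucleophilic partner than an alkene would be, and the linear alkyne would have to bend in the ring. The forecaster concluded that the barrier should sit a little above that of the simple allyl vinyl ether case.

How long should the two partial bonds be? The forecaster expected both to be still long at the transition state. The breaking carbon-oxygen bond was expected to be clearly stretched from its normal length.

And where should the transition state sit between the two ends? The forecaster assumed that bond making and bond breaking would stand in balance, and it concluded that the transition state would be central.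

Now to the calculation, and to the saddle point itself, which has a single imaginary frequency of 526i cm-1. Does the path pause anywhere between its two ends? The path has a single stage.

How long are the two partial bonds in the optimised structure? The new bond settles at a C1-C8 distance of 1.52 Å at the product end of the path. The saddle point has a C1-C8 distance of 2.18 Å at the transition state. The forecast of 2.25 Å for C1-C8 is 0.07 Å longer than the calculated value and counts as a hit.

The carbon-oxygen bond that breaks starts from an O6-C5 distance of 1.42 Å at the reactant end of the path. Next comes an O6-C5 distance of 1.76 Å at the transition state. The forecast of 1.95 Å for O6-C5 is 0.19 Å longer than the calculated value.

How far have the bonds of the ring travelled at this point? The bond orders are of Wiberg's kind, in the IAO basis and the charges are IAO charges, at B3LYP-D3(BJ)/def2-SVP. The two bonds that form and break show a bond order of 0.34 for C1-C8 at the transition state and a bond order of 0.55 for O6-C5. On the side of C9, the structure has a bond order of 1.31 for C9-O6 and a bond order of 1.50 for C1-C9. On the side of the propargyl unit, it has a bond order of 1.34 for C5-C3 and a bond order of 2.45 for C3-C8. Measured against the two ends of the path, C1-C8 has covered 34% of the way to its product bond order. For the bond that breaks, O6-C5 has covered 42% of the way to its product bond order. On average the two forming and breaking bonds stand at 38% of their change in bond order. The blind forecast that the transition state would be central does not hold: the transition state is early.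

What remains is the energy of the step, and the level is ωB97M-V/def2-TZVP//B3LYP-D3(BJ)/def2-SVP in the gas phase and the energies are given in electronic energy, unless something else is named; a barrier is counted from the reactant at its lowest located minimum. Between the two sides the calculation puts a -24.0 kcal/mol reaction energy in electronic energy between the separate, relaxed molecules of the two sides at ωB97M-V/def2-TZVP//B3LYP-D3(BJ)/def2-SVP in the gas phase. The climb to the transition state comes out as a barrier of 30.4 kcal/mol in electronic energy above the reactant at its lowest located minimum at ωB97M-V/def2-TZVP//B3LYP-D3(BJ)/def2-SVP in the gas phase. The blind forecast of 27.5 kcal/mol for the barrier in electronic energy above the reactant at its lowest located minimum at ωB97M-V/def2-TZVP//B3LYP-D3(BJ)/def2-SVP in the gas phase lies 2.9 kcal/mol under the calculated value.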